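`[F:3][C:6][F:4].CC(C)(c1ccccc1)[C:9]#[CH:7]>>CC(C)(c1ccccc1)[C:9]1=[CH:7][C:6]1([F:3])[F:4]`

`[F:3][C:6][F:4].CC(C)(c1c(F)c(F)c(F)c(F)c1F)[C:9]#[CH:7]>>CC(C)(c1c(F)c(F)c(F)c(F)c1F)[C:9]1=[CH:7][C:6]1([F:3])[F:4]`

Each of the two reactions drawn here, read from left to right, is an addition of a singlet carbene to an alkyne (a cyclopropene forms).

Both reactions start from one and the same carbene, difluorocarbene, in which C6 carries F3 and F4 and has two bonds. The partner in each is a terminal alkyne built on the same skeleton: C7 is the end carbon and bears a hydrogen, C9 is the inner carbon, and C7-C9 is the triple bond. Bonded to C9 is a carbon with four carbon neighbours: C9, two methyl groups and a benzene ring.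

The bond changes are the same in both. C6 attaches to both alkyne carbons: C6-C7 forms and C6-C9 forms, and no bond breaks as drawn. C7-C9 is a triple bond in the alkyne and a double bond in the product.

One group differs. In the phenyl member the ring carries five hydrogens; in the pentafluorophenyl member those five positions carry fluorine. The ring is bonded to the carbon with the methyl groups, and that carbon stands between the ring and C9. So the changed group sits one atom removed from C9, and it touches neither C6 nor C7.

The products are cyclopropenes. Each holds a three-membered carbon ring with one double bond. In that ring, C6 keeps F3 and F4, C7 keeps its hydrogen, and C9 keeps the carbon with the methyl groups and the phenyl or pentafluorophenyl ring.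

Each structure is optimised at B3LYP-D3(BJ)/def2-SVP, and the harmonic frequencies are computed on it at the same level; the zero of both barriers is the separated molecules; a gap is called only where it is larger than 1.0 kcal/mol; the numbers compared are barriers at B3LYP-D3(BJ)/def2-SVP in the gas phase; a free energy here means 298.15 K and an ideal gas at 1 atm for every molecule; two freely moving molecules have become one body at the saddle point, which trades translation and rotation for vibration, and the free energy counts this trade where the electronic energy does not.

In electronic energy one finds a barrier of 5.7 kcal/mol for the phenyl member and of 3.1 kcal/mol for the pentafluorophenyl member: the pentafluorophenyl member has the lower barrier, by 2.6 kcal/mol.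

In free energy, the phenyl member has a barrier of 17.4 kcal/mol and the pentafluorophenyl member one of 14.9 kcal/mol; between the two lies a gap of 2.5 kcal/mol, the pentafluorophenyl member being the lower.

The phenyl member's barrier moves by +11.7 kcal/mol from electronic energy to free energy, the pentafluorophenyl member's by +11.8 kcal/mol: the gap (the pentafluorophenyl member's barrier less the phenyl member's) goes from -2.6 kcal/mol to -2.5 kcal/mol and so moves by 0.1 kcal/mol.

For the 79 pairs counted in this class, which 36 reactions make up, by size, the median move is 11.8 kcal/mol for a barrier and 0.2 kcal/mol for a gap, and eight gaps of ten move by 0.5 kcal/mol or less; 33 of the pairs have a gap that is called in electronic energy: in free energy the order is kept in 30 of these, turned round in none and too close to call in 3; this pair is one of those counted.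

When a further pair of the class is taken up, take the gap in electronic energy as the estimate of the gap in free energy, usually to within 0.5 kcal/mol; the barriers themselves move at least twice as far: 11.8 kcal/mol in the median against 0.2 kcal/mol; how true the harmonic treatment is lies outside these numbers.

Here the gap moves by 0.1 kcal/mol, which is within the allowance of 0.5 kcal/mol; the pentafluorophenyl member has the lower barrier in electronic energy and in free energy alike: the order holds.

How often such an estimate holds was counted on some computed cases of the class; for further cases it may hold less often.

On the same geometries the more reliable ωB97M-V/def2-TZVP gives electronic barriers of 12.2 kcal/mol for the phenyl member and 10.2 kcal/mol for the pentafluorophenyl member.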